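The groups at the reacting atoms can be read straight from the drawing, `O=[N+]([O-])c1cccc([C@H:5]([CH:1]=[CH2:8])[S:6][C:2]#[N:3])c1>>O=[N+]([O-])c1cccc(/[CH:5]=[CH:1]\[CH2:8][N:3]=[C:2]=[S:6])c1`: C5 carries a hydrogen, an aryl ring with a nitro group meta to C5, a vinyl group made up of C1 and C8, and the sulfur atom S6. The step drawn here, read from left to right, is a [3,3]-sigmatropic rearrangement of an allylic cyanate or thiocyanate to an isocyanate or isothiocyanate.

The molecule on the left, `[CH2:8]=[CH:1][C@H:5]([S:6][C:2]#[N:3])c1cccc([N+](=O)[O-])c1`, has a defined configuration at its stereocentre C5. Its sulfur S6 is bonded to C5 and to C2, and C2 is joined by a triple bond to N3, which makes up the cyano group of the thiocyanate. C1 bears one hydrogen and is joined by a double bond to C8, a methylene end with two hydrogens. The molecule on the right, `O=[N+]([O-])c1cccc(/[CH:5]=[CH:1]\[CH2:8][N:3]=[C:2]=[S:6])c1`, is an open chain with the aryl ring at one end and the isothiocyanate group at the other. Its C5 bears one hydrogen and is no longer a stereocentre, and the aryl ring and C8 are drawn cis across the new double bond. C8 is now a methylene group between C1 and N3, while S6 is bonded to C2 alone.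

On the product side N3-C8 is new, and S6-C5 is gone. C5-C1 rises to a double bond, and C1-C8 drops to a single bond. N3-C2 drops to a double bond, and C2-S6 rises to a double bond. At the transition state, C5, C1, C8, N3, C2 and S6 form a ring of six atoms.

Reaction energies are differences between the reactant and the product, each at its lowest located minimum; the energies are electronic, in the gas phase; both levels are run on one set of geometries, from B3LYP-D3(BJ)/def2-SVP. This step's reaction energy is -15.4 kcal/mol at B3LYP-D3(BJ)/def2-SVP and -5.9 kcal/mol at ωB97M-V/def2-TZVP; the shift is +9.5 kcal/mol. In this class, with 378 steps counted, the median shift is +5.6 kcal/mol, with eight of ten between +2.3 kcal/mol and +8.8 kcal/mol; this step is among those counted and lies over that span. For a further step in this class, add 5.6 kcal/mol to the value at B3LYP-D3(BJ)/def2-SVP, and the result estimates its reaction energy at ωB97M-V/def2-TZVP, allowing 3.3 kcal/mol (how far the span above reaches from its median); such a margin covers the move from one level to the other and says nothing of the error left at the second. For this step the rule yields -15.4 kcal/mol plus 5.6 kcal/mol, that is -9.8 kcal/mol, where ωB97M-V/def2-TZVP gives -5.9 kcal/mol, 3.9 kcal/mol away, outside the margin.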